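Take a look at the groups around the reacting atoms in this reaction: `C[C:13]1=[CH:11][CH:1]=[C:8](C2OCCO2)[CH2:4][CH2:3]1.Cl[C:12]#[CH:6]>>C[c:13]1[cH:11][cH:1][c:8](C2OCCO2)[cH:4][cH:3]1.Cl[CH:12]=[CH2:6]`. Partner A is `C[C:13]1=[CH:11][CH:1]=[C:8](C2OCCO2)[CH2:4][CH2:3]1`, which bears C1, C4, C3, H4, H3, C8, C11 and C13, and partner B is `[CH:6]#[C:12]Cl`, which bears C6 and C12. Partner A is a six-membered ring, and it holds two neighbouring ring carbons that matter here: C4 carries H4, and C3 carries H3. Look one atom further along. C4 is bonded to C8, which bears the five-membered ring with its two oxygens, and C3 is bonded to C13, which bears the methyl group. In partner B, C12 bears the chlorine, and C6 bears a hydrogen.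

As drawn, from left to right, this step is a transfer of two hydrogens from a cyclohexadiene to an alkyne, drawn as one step.

What has to happen, then? Two bonds break, H4-C4 and C3-H3, and two bonds form, H4-C6 and H3-C12. H4 ends up on the carbon of partner B that already bears a hydrogen, and H3 ends up on the carbon that bears the chlorine. The triple bond C6-C12 is drawn as a double bond on the product side. That leaves you with several open questions. What do the four bonds look like at the saddle point? Do they move as pairs? Which partner gives electrons? And how high is the climb?

Begin with the geometry. The saddle point, with a single imaginary frequency of 1095i cm-1, shows H4-C6 at 1.54 Å and H3-C12 at 1.52 Å and H4-C4 at 1.23 Å and C3-H3 at 1.24 Å at the transition state. Bond orders are Wiberg bond orders in the IAO basis and charges are IAO charges, at B3LYP-D3(BJ)/def2-SVP. How far has each bond come? On average the four forming and breaking bonds stand at 32% of their change in bond order at the transition state, and the transition state is early. What about the pairs? Along the path H4-C4 and C3-H3 change together, and along the path H3-C12 and H4-C6 change together. The path has a single stage.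

Which way does charge flow? Partner A has given up 0.15 e of charge at the transition state, and partner B has taken up 0.15 e of charge at the transition state.

Now for the height of the climb. Energies are given in electronic energy at ωB97M-V/def2-TZVP//B3LYP-D3(BJ)/def2-SVP in the gas phase and a barrier is counted from the complex of the two partners, unless something else is named. The calculation gives a barrier that comes to 35.8 kcal/mol in electronic energy above the complex of the two partners at ωB97M-V/def2-TZVP//B3LYP-D3(BJ)/def2-SVP in the gas phase. And where does the step end? It ends with a -55.5 kcal/mol reaction energy in electronic energy between the minima at the two ends of the path at ωB97M-V/def2-TZVP//B3LYP-D3(BJ)/def2-SVP in the gas phase.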